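The bonds that have to break in `CC[C@:5]1(C=O)[CH2:7][C:1](=O)[O:4]1>>CC[C:5](C=O)=[O:4].O=[C:1]=[CH2:7]` are C7-C5 and O4-C1. As drawn, from left to right, this step is a [2+2] cycloreversion of a beta-lactone to a ketene and a carbonyl compound. The other two ring bonds, C7-C1 and C5-O4, are kept, and every bond that changes lies in the ring of the reactant. That reactant, `CC[C@:5]1(C=O)[CH2:7][C:1](=O)[O:4]1`, holds one four-membered ring of three carbon atoms and one oxygen atom, running from C5 through C7, C1 and O4 and back to C5. C1 is the carbonyl carbon of the lactone: it bears an exocyclic oxygen atom through a double bond, and its ring neighbours are C7 and O4. C7 is a methylene group with two hydrogen atoms and no other substituent. O4 is the ring oxygen, singly bonded to C1 and to C5. C5 is a stereocentre and carries no hydrogen atom: its four neighbours are O4, C7, an ethyl group and a formyl group. Both of these groups stand outside the ring, and their bonds stay as drawn. Every structure in the step is neutral, with no formal charge on any atom. Breaking the two ring bonds separates the one reactant into two molecules. In `CC[C:5](C=O)=[O:4]`, C5-O4 rises to a double bond, and C5 now bears O4, the ethyl group and the formyl group, so the stereocentre is gone. In `O=[C:1]=[CH2:7]`, C7-C1 rises to a double bond, and C1 now bears double bonds to C7 and to its oxygen atom. Of the six carbon atoms of the reactant, four stand in the dicarbonyl product and two in the ketene, and each hydrogen atom stays on its carbon. Gas phase, electronic energies, barriers from the reactant at its lowest located minimum; the geometries come from B3LYP-D3(BJ)/def2-SVP. This step's barrier is 52.1 kcal/mol at B3LYP-D3(BJ)/def2-SVP and 57.2 kcal/mol at ωB97M-V/def2-TZVP: it moves by +5.1 kcal/mol. In its class, 161 steps computed alike, the same change comes to +5.4 kcal/mol in the median and to between +3.5 kcal/mol and +7.9 kcal/mol in eight of ten: this step lies inside that span. What to allow for on a next step of this class computed alike: 2.5 kcal/mol around the barrier at B3LYP-D3(BJ)/def2-SVP with the class's median added, as in eight of ten or more of these steps. This step's own sum, 57.5 kcal/mol, misses its barrier at ωB97M-V/def2-TZVP by 0.3 kcal/mol: within the allowance.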